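The groups at the reacting atoms can be read straight off the drawing: `CC(=O)[N-:8][N+:5](C)=[CH2:7].C1CC1[CH:4]=[CH2:2]>>CC(=O)[N:8]1[N:5](C)[CH2:7][C@@H:4](C2CC2)[CH2:2]1`. As drawn, from left to right, this step is a 1,3-dipolar cycloaddition of an azomethine imine to an alkene. In the dipole, N8 bears a formal negative charge and an acetyl group, whose carbonyl carbon is bonded directly to it. The middle atom, N5, bears a formal positive charge and a methyl group; it is joined to N8 by a single bond and to C7 by a double bond. C7 is a methylene end with two hydrogens. In the alkene, C4 carries one hydrogen and the cyclopropyl group, attached through one of its ring carbons, while C2 is a methylene end with two hydrogens, doubly bonded to C4. The product is a single molecule with no formal charges, built on a saturated five-membered ring that holds two adjacent nitrogen atoms. C7-C4 is a new carbon-carbon bond, and N8-C2 is a new bond between nitrogen and carbon. The two double bonds are gone: C7-N5 drops to a single bond, and C4-C2 drops to a single bond. In the product, C4 is a stereocentre drawn with one configuration, and its four substituents are C7, C2, the cyclopropyl group and hydrogen. The geometries come from B3LYP-D3(BJ)/def2-SVP and stay the same at both levels; reaction energies are differences between the separate, relaxed molecules of the two sides; the energies are electronic, in the gas phase. For this step the calculation gives a reaction energy of -46.3 kcal/mol at B3LYP-D3(BJ)/def2-SVP and of -48.6 kcal/mol at ωB97M-V/def2-TZVP; that is a shift of -2.3 kcal/mol. For this class (238 counted steps), the same change of level shifts the reaction energy by -1.9 kcal/mol in the median, by -2.9 kcal/mol to -0.7 kcal/mol in eight of ten; this step is among those counted and lies inside that span. Given a further step of the class, take 1.9 kcal/mol off its reaction energy at B3LYP-D3(BJ)/def2-SVP to estimate the one at ωB97M-V/def2-TZVP, usually to within 1.2 kcal/mol (how far the span above reaches from its median); what the margin covers is the shift's spread among the counted steps, not the error of either level. Worked on this step, -46.3 kcal/mol less 1.9 kcal/mol makes -48.2 kcal/mol; the value computed at ωB97M-V/def2-TZVP is -48.6 kcal/mol; 0.4 kcal/mol apart, inside the margin.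

How often such an estimate holds was counted on some computed cases of the class; for further cases it may hold less often.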